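Groups first: in `N#C[C:8]1=[CH:2]C[CH:9]=[CH:6]1.COC[C:7](C)=[S:3]>>COC[C@:7]1(C)[C@@H:9]2C[C@@H:2]([C:8](C#N)=[CH:6]2)[S:3]1` the cyano group sits on C8, an inner carbon of the diene, next to the reacting end C2, and C7 carries a methyl and a methoxymethyl group right at the thiocarbonyl carbon. As drawn, from left to right, this step is a hetero-Diels-Alder reaction of a diene with a thiocarbonyl compound. The diene `N#C[C:8]1=[CH:2]C[CH:9]=[CH:6]1` is a five-membered carbocycle with double bonds C8-C2 and C9-C6; its reacting ends, C2 and C9, each bear one hydrogen and are linked through the ring's methylene carbon. The partner `COC[C:7](C)=[S:3]` brings the double bond C7-S3. Two bonds form, C9-C7 and C2-S3. C7-S3 drops to a single bond, C8-C2 drops to a single bond, C9-C6 drops to a single bond, and C6-C8 rises to a double bond. In the product `COC[C@:7]1(C)[C@@H:9]2C[C@@H:2]([C:8](C#N)=[CH:6]2)[S:3]1` a new six-membered ring runs through C7, C9, C6, C8, C2 and S3, with the methylene carbon bridging C2 and C9; C7 now bears methyl, methoxymethyl, S3 and C9, and C2 bears S3. On geometries from B3LYP-D3(BJ)/def2-SVP throughout: electronic energies in the gas phase, with barriers from the separated molecules. From B3LYP-D3(BJ)/def2-SVP to ωB97M-V/def2-TZVP this step's barrier goes from 3.7 kcal/mol to 9.9 kcal/mol: by +6.2 kcal/mol. In its class, 148 steps computed alike, the same change comes to +6.1 kcal/mol in the median and to between +3.9 kcal/mol and +7.2 kcal/mol in eight of ten: this step lies inside that span. On a next step computed alike the B3LYP-D3(BJ)/def2-SVP barrier and the class's median together estimate the barrier that ωB97M-V/def2-TZVP would give, allowance 2.2 kcal/mol: eight of ten or more of the steps counted came within the allowance. With nothing added this step's barriers at B3LYP-D3(BJ)/def2-SVP and at ωB97M-V/def2-TZVP lie 6.2 kcal/mol apart; once the median is added the distance is 0.1 kcal/mol (the sum: 9.8 kcal/mol): within the allowance. This step does not belong to the 148 steps counted.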